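`[CH2:2]=[N+:7]=[N-:3].CC(C)[C:8]#[CH:5]>>CC(C)[C:8]1=[CH:5][CH2:2][N:7]=[N:3]1`

`C[CH:2]=[N+:7]=[N-:3].CC(C)[C:8]#[CH:5]>>CC(C)[C:8]1=[CH:5][C@H:2](C)[N:7]=[N:3]1`

As drawn, from left to right, either reaction is a 1,3-dipolar cycloaddition of a diazo compound to an alkyne.

Same in both: the alkyne, a terminal one whose C8 carries an isopropyl group and whose C5 carries one hydrogen, and the diazo unit, with C2 bonded to N7, the central nitrogen with the formal plus charge, and N7 bonded to N3, the end nitrogen with the formal minus charge. Two bonds form, C2-C5 and N3-C8. Nothing breaks outright as drawn: C2-N7 drops to a single bond, and C5-C8 goes from triple to double. The changed group sits directly on C2, an atom that takes a new bond. The hydrogen member starts from diazomethane, with two hydrogens on C2; the methyl member starts from diazoethane, with one of those hydrogens swapped for a methyl group. Products: five-membered rings running C8, C5, C2, N7, N3, with the two nitrogens doubly bonded to each other. In the methyl member's product, C2 is a stereocentre.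

At 1.0 kcal/mol or less a gap counts as too close to call; one set of geometries, from B3LYP-D3(BJ)/def2-SVP, serves both levels; either member's barrier starts from the separated molecules; every barrier below is an electronic energy in the gas phase.

At B3LYP-D3(BJ)/def2-SVP one finds a barrier of 13.4 kcal/mol for the hydrogen member and of 11.3 kcal/mol for the methyl member; the gap is 2.1 kcal/mol, and the lower barrier is the methyl member's.

The barriers at B3LYP-D3(BJ)/def2-TZVP are 15.6 kcal/mol for the hydrogen member and 13.4 kcal/mol for the methyl member; between the two lies a gap of 2.2 kcal/mol, the methyl member being the lower.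

The change from B3LYP-D3(BJ)/def2-SVP to B3LYP-D3(BJ)/def2-TZVP moves the hydrogen member's barrier by +2.2 kcal/mol and the methyl member's by +2.1 kcal/mol; taken as the methyl member's barrier less the hydrogen member's, the gap is -2.1 kcal/mol at B3LYP-D3(BJ)/def2-SVP and -2.2 kcal/mol at B3LYP-D3(BJ)/def2-TZVP, a move of 0.1 kcal/mol.

Over 327 counted pairs, made of 313 reactions of this class, a barrier's move has a median size of 2.4 kcal/mol, a gap's move one of 0.4 kcal/mol, and eight of ten gaps move by no more than 1.0 kcal/mol; among the 226 pairs with a called gap at B3LYP-D3(BJ)/def2-SVP the order is the same at B3LYP-D3(BJ)/def2-TZVP for 201, the other way round for 1 and too close to call for 24; this pair is among those counted.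

Where a further pair of the class comes in, what the gap is at B3LYP-D3(BJ)/def2-SVP serves as the estimate at B3LYP-D3(BJ)/def2-TZVP, and 1.0 kcal/mol is what eight of ten keep within; a barrier by itself moves by 2.4 kcal/mol in the median, at least twice as far as a gap (0.4 kcal/mol); none of these numbers says how accurate either level is.

This pair's own move of the gap, 0.1 kcal/mol, lies within the 1.0 kcal/mol of eight in ten; the methyl member has the lower barrier at B3LYP-D3(BJ)/def2-SVP and at B3LYP-D3(BJ)/def2-TZVP alike: the order holds.

How often such an estimate holds was counted on some computed cases of the class; for further cases it may hold less often.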